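Let us begin with what the forecaster could see: the two structures, the bonds that change, the level and the medium. What it could not see was any number from the calculation. We put the step on the board as `CCOc1ccc[n:3]c1.COC(=O)[CH2:9][Cl:5]>>CCOc1ccc[n+:3]([CH2:9]C(=O)OC)c1.[Cl-:5]`. As drawn, from left to right, this step is a Menshutkin-type alkylation of an azine at nitrogen by an alkyl halide. Partner A is `CCOc1ccc[n:3]c1`, which bears N3, and partner B is `COC(=O)[CH2:9][Cl:5]`, which bears Cl5 and C9. N3 is the nitrogen of a six-membered ring, and an ethoxy group stands on that ring. C9 is a methylene carbon, joined to the ester group on one side and to Cl5 on the other. N3-C9 forms and C9-Cl5 breaks, so the neutral pair on the left gives a positive nitrogen and a chloride ion on the right.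

The forecaster reasoned that the carbonyl next to C9 would make that carbon especially reactive. It thought the ethoxy group would leave N3 roughly as nucleophilic as the nitrogen of plain pyridine, somewhat attenuated. The forecaster judged pyridine a decent nucleophile and chloride a moderate leaving group, and it concluded with one figure for the barrier. For the geometry the forecaster pictured C9-Cl5 stretched and N3-C9 still long, and it guessed a length for each. The forecaster reasoned that the ester would keep the structure from becoming very product-like, and it concluded that the transition state would be central.

Now we go to the calculation. The path has a single stage. We take the new bond to nitrogen and look at both places on the path. The path ends with N3-C9 at 1.47 Å at the product end of the path, and the optimised structure has N3-C9 at 2.14 Å at the transition state. The forecast of 2.05 Å for N3-C9 is 0.09 Å shorter than the calculated value and counts as a hit. Next we look at the bond to chlorine. It appears as C9-Cl5 at 1.83 Å at the reactant end of the path, then as C9-Cl5 at 2.26 Å at the transition state. The forecast of 2.35 Å for C9-Cl5 is 0.09 Å longer than the calculated value and counts as a hit.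

Lengths alone leave us asking how far each bond has travelled, and for that we need a scale: by bond order is meant the Wiberg bond order in the IAO basis, by charge the IAO charge, at B3LYP-D3(BJ)/ma-def2-SVP (with p functions on hydrogen). We write up N3-C9 with a bond order of 0.32 at the transition state and C9-Cl5 with a bond order of 0.50. N3-C9 has covered 33% of the way to its product bond order, and C9-Cl5 has covered 48% of the way to its product bond order. The two forming and breaking bonds have made 40% of their change in bond order on average. C9-Cl5 is further along than N3-C9 at the transition state. The blind forecast that the transition state would be central holds: the transition state is central.

We follow the charge next, atom by atom, and we keep each reactant value beside its transition-state value. For the ring nitrogen we read N3 with a charge of -0.29 e at the reactant end of the path and N3 with a charge of -0.16 e at the transition state. The methylene carbon shows C9 with a charge of -0.24 e at the reactant end of the path and C9 with a charge of -0.13 e at the transition state. The departing atom carries Cl5 with a charge of -0.14 e at the reactant end of the path and Cl5 with a charge of -0.55 e at the transition state. Counting over whole molecules, partner A has given up 0.31 e of charge at the transition state, and partner B has taken up 0.31 e of charge at the transition state.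

We come to energies, and to a convention for the board: energies are given in electronic energy at B3LYP-D3(BJ)/def2-TZVP//B3LYP-D3(BJ)/ma-def2-SVP (with p functions on hydrogen) in a conductor-like polarizable continuum model of acetonitrile, unless something else is named, and a barrier is counted from the separated molecules; the geometries were optimised in that medium too. The frontier orbitals have a corner of the board, where the calculation places the HOMO of partner A at -6.6 eV at B3LYP-D3(BJ)/ma-def2-SVP (with p functions on hydrogen) and the LUMO of partner B at -0.5 eV at B3LYP-D3(BJ)/ma-def2-SVP (with p functions on hydrogen). On the other pairing it places the HOMO of partner B at -8.1 eV at B3LYP-D3(BJ)/ma-def2-SVP (with p functions on hydrogen) and the LUMO of partner A at -1.2 eV at B3LYP-D3(BJ)/ma-def2-SVP (with p functions on hydrogen). The gap from the HOMO of partner B to the LUMO of partner A at B3LYP-D3(BJ)/ma-def2-SVP (with p functions on hydrogen), 7.0 eV, is larger than the gap from the HOMO of partner A to the LUMO of partner B at B3LYP-D3(BJ)/ma-def2-SVP (with p functions on hydrogen), 6.1 eV.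

Across the whole step the calculation has a -12.9 kcal/mol reaction energy in electronic energy between the separate, relaxed molecules of the two sides at B3LYP-D3(BJ)/def2-TZVP//B3LYP-D3(BJ)/ma-def2-SVP (with p functions on hydrogen) in a conductor-like polarizable continuum model of acetonitrile. What does it cost each molecule to take up its shape at the saddle point? The electronic distortion energy of partner A at B3LYP-D3(BJ)/ma-def2-SVP (with p functions on hydrogen) in a conductor-like polarizable continuum model of acetonitrile, 1.7 kcal/mol, is smaller than that of partner B, 22.0 kcal/mol. Against that cost we write an electronic interaction energy of -14.7 kcal/mol between the two distorted partners at the transition state at B3LYP-D3(BJ)/ma-def2-SVP (with p functions on hydrogen) in a conductor-like polarizable continuum model of acetonitrile.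

Now the height of the climb itself. One evaluation gives a barrier in electronic energy above the separated molecules at B3LYP-D3(BJ)/ma-def2-SVP (with p functions on hydrogen) in a conductor-like polarizable continuum model of acetonitrile that comes to 8.9 kcal/mol. The energy we count by comes out as a barrier in electronic energy above the separated molecules at B3LYP-D3(BJ)/def2-TZVP//B3LYP-D3(BJ)/ma-def2-SVP (with p functions on hydrogen) in a conductor-like polarizable continuum model of acetonitrile that comes to 11.4 kcal/mol. The blind forecast of 20.0 kcal/mol for the barrier in electronic energy above the separated molecules at B3LYP-D3(BJ)/def2-TZVP//B3LYP-D3(BJ)/ma-def2-SVP (with p functions on hydrogen) in a conductor-like polarizable continuum model of acetonitrile lies 8.6 kcal/mol over the calculated value.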